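Question: how high is the barrier of the step `C[CH:2](C)[C:4](=[O:1])/[C:7](O)=[CH:6]/N>>C[CH:2](C)[CH:6](N)[C:7](O)=[C:4]=[O:1]`, and how does the number depend on the level at which it is evaluated?

Answer. One bond has to be made and one has to be broken: C2-C6 forms and C2-C4 breaks. C2 is the methine carbon of the isopropyl group. In the reactant `C[CH:2](C)[C:4](=[O:1])/[C:7](O)=[CH:6]/N` it is attached to the carbonyl carbon C4, which carries O1 and is joined to C7, the carbon that bears the hydroxyl group. C7 in turn is doubly bonded to C6, the carbon that bears the amino group. In the product `C[CH:2](C)[CH:6](N)[C:7](O)=[C:4]=[O:1]` the isopropyl group stands on C6, and what remains at C4 is a cumulated unit running from C7 through C4 to O1. The drawn structures show the rest of the bookkeeping. C4-C7 rises to a double bond. C7-C6 drops to a single bond. The isopropyl group thus travels from one end of the chain C4, C7, C6 to the other end, and C7 keeps both of its neighbours throughout.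

At the saddle point four of the five labelled atoms form a ring, made up of the migrating carbon C2 and the three chain carbons C4, C7 and C6. O1 lies outside that ring.

The saddle point and the minima on both sides of it were optimised at B3LYP-D3(BJ)/def2-SVP; every other level enters as a single point on those geometries. Two things are open. What does the passage of C2 through this ring cost, counted from the reactant? And what does each of the other levels make of the same saddle point?

As for the convention, energies are given in electronic energy at B3LYP-D3(BJ)/def2-SVP in the gas phase, unless something else is named, and a barrier is counted from the minimum at the reactant end of the path. The geometry's own level yields an 81.6 kcal/mol barrier in electronic energy above the minimum at the reactant end of the path at B3LYP-D3(BJ)/def2-SVP in the gas phase. For the three other levels, taken in the order of their names, the picture is this: on the geometries optimised at B3LYP-D3(BJ)/def2-SVP, the saddle point's and those of the minima on both sides, the barrier in electronic energy above the minimum at the reactant end of the path in the gas phase comes to 81.6 kcal/mol at B3LYP-D3(BJ)/def2-SVP, 82.8 kcal/mol at B3LYP/def2-SVP, 85.2 kcal/mol at M06-2X/def2-TZVP and 84.9 kcal/mol at ωB97M-V/def2-TZVP.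

The reaction energies come next, in the same order. The geometry's own level has a reaction energy of 28.4 kcal/mol in electronic energy between the minima at the two ends of the path at B3LYP-D3(BJ)/def2-SVP in the gas phase. The dispersion-free variant comes out with a reaction energy of 29.1 kcal/mol in electronic energy between the minima at the two ends of the path at B3LYP/def2-SVP//B3LYP-D3(BJ)/def2-SVP in the gas phase. The third level returns a reaction energy of 25.7 kcal/mol in electronic energy between the minima at the two ends of the path at M06-2X/def2-TZVP//B3LYP-D3(BJ)/def2-SVP in the gas phase, and the fourth a reaction energy of 25.4 kcal/mol in electronic energy between the minima at the two ends of the path at ωB97M-V/def2-TZVP//B3LYP-D3(BJ)/def2-SVP in the gas phase.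

There remain the shifts of the barrier against the geometry's own level. Set against B3LYP-D3(BJ)/def2-SVP, B3LYP/def2-SVP//B3LYP-D3(BJ)/def2-SVP raises the barrier, counted from the minimum at the reactant end of the path, by 1.2 kcal/mol, both in electronic energy in the gas phase. Set against B3LYP-D3(BJ)/def2-SVP, M06-2X/def2-TZVP//B3LYP-D3(BJ)/def2-SVP raises the barrier, counted from the minimum at the reactant end of the path, by 3.6 kcal/mol, both in electronic energy in the gas phase. Set against B3LYP-D3(BJ)/def2-SVP, ωB97M-V/def2-TZVP//B3LYP-D3(BJ)/def2-SVP raises the barrier, counted from the minimum at the reactant end of the path, by 3.3 kcal/mol, both in electronic energy in the gas phase.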